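`CC(C)/[CH:6]=[S+:8]/[O-:1].Fc1c(F)c(F)c([CH:7]=[CH2:2])c(F)c1F>>CC(C)[C@H:6]1[S:8][O:1][C@H:7](c2c(F)c(F)c(F)c(F)c2F)[CH2:2]1`

`CC(C)/[CH:6]=[S+:8]/[O-:1].C1CC1[CH:7]=[CH2:2]>>CC(C)[C@H:6]1[S:8][O:1][C@H:7](C2CC2)[CH2:2]1`

The two reactions drawn here belong to one class: read from left to right, each is a 1,3-dipolar cycloaddition of a sulfine (a thiocarbonyl oxide) to an alkene.

The sulfine is one and the same molecule in the pentafluorophenyl member and the cyclopropyl member. Its chain of three atoms runs C6, S8, O1. C6 carries one hydrogen and an isopropyl group and is double-bonded to S8, which bears the formal positive charge; O1, singly bonded to S8, bears the formal negative charge. The alkene in each member has two distinct carbons: C2 is its unsubstituted methylene end, and C7 carries one hydrogen and the group that varies.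

The bond changes are the same in both members. C6 of the sulfine joins C2 of the alkene, and C6-C2 is a new bond; O1 joins C7, and O1-C7 is a new bond. C6-S8 drops to a single bond, and C2-C7 drops to a single bond. No bond is drawn as breaking.

The one group that differs is the group on C7. In the pentafluorophenyl member it is a benzene ring bearing five fluorine atoms; in the cyclopropyl member it is a three-membered carbon ring. Each is bonded through one ring carbon directly to C7, so the varied group stands on an atom that gains a bond in the reaction. The products are saturated five-membered rings of C6, S8, O1, C7 and C2, with no formal charges. The isopropyl group stands on C6 and the varied group on C7.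

At 1.0 kcal/mol or less a gap counts as too close to call; both members' barriers are counted from the separated molecules; the level B3LYP-D3(BJ)/def2-SVP and the gas phase hold for every barrier here; both kinds of energy rest on the geometries computed at B3LYP-D3(BJ)/def2-SVP, and the harmonic frequencies are computed there too; a free energy here means 298.15 K and an ideal gas at 1 atm for every molecule; from two separated molecules a barrier in free energy also counts the free motion that is lost when the two move as one at the saddle point, which the electronic energy leaves out.

For the pentafluorophenyl member the barrier in electronic energy is 4.6 kcal/mol, for the cyclopropyl member it is 7.7 kcal/mol: the pentafluorophenyl member has the lower one, by 3.1 kcal/mol.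

In free energy the calculation gives 19.2 kcal/mol for the pentafluorophenyl member and 21.8 kcal/mol for the cyclopropyl member: the pentafluorophenyl member has the lower one, by 2.6 kcal/mol.

With the change of the kind of energy the pentafluorophenyl member's barrier moves by +14.6 kcal/mol and the cyclopropyl member's by +14.1 kcal/mol; the cyclopropyl member's barrier less the pentafluorophenyl member's makes a gap of +3.1 kcal/mol before the change and of +2.6 kcal/mol after, a move of 0.5 kcal/mol.

Across 436 counted pairs of 356 reactions in this class, the sizes of the moves have these medians: 14.8 kcal/mol for a barrier, 0.4 kcal/mol for a gap; for eight of ten gaps the move is 0.8 kcal/mol or less; of the 297 pairs whose gap is called in electronic energy, the order is kept in free energy by 245, turned round by none and too close to call for 52; this pair is one of those counted.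

When a further pair of the class is taken up, the estimate of the gap in free energy is the gap in electronic energy, to within 0.8 kcal/mol in eight cases of ten; the barriers themselves move at least twice as far: 14.8 kcal/mol in the median against 0.4 kcal/mol; what is counted is how the change of the kind of energy carries through a pair, not the error of the harmonic treatment.

This pair's gap moves by 0.5 kcal/mol, within the 0.8 kcal/mol that eight of ten keep; the pair's order holds: the pentafluorophenyl member has the lower barrier in electronic energy and in free energy.

How often such an estimate holds was counted on some computed cases of the class; for further cases it may hold less often.

A basis as small as def2-SVP describes oxidised sulfur poorly. The electronic barriers are better taken from ωB97M-V/def2-TZVP, which on the same geometries gives 16.7 kcal/mol for the pentafluorophenyl member and 18.8 kcal/mol for the cyclopropyl member.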